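`C[C:7]#[N+:2][O-:4].C/[N:6]=[CH:8]/CC(F)F>>C[C:7]1=[N:2][O:4][C@H:8](CC(F)F)[N:6]1C`

`C[C:7]#[N+:2][O-:4].C/[N:6]=[CH:8]/CC(F)(F)F>>C[C:7]1=[N:2][O:4][C@@H:8](CC(F)(F)F)[N:6]1C`

The two reactions drawn here belong to one class: read from left to right, each is a 1,3-dipolar cycloaddition of a nitrile oxide to an imine.

The single change between the two structures lies at the end of the imine's side chain: the difluoromethyl member carries a difluoromethyl group there, the trifluoromethyl member a trifluoromethyl group. In each reaction the other partner is the same nitrile oxide, with a methyl group on C7, a triple bond from C7 to N2, a formal positive charge on N2 and a formal negative charge on O4. The imine has a double bond between N6 and C8, a methyl group on N6, and on C8 a hydrogen and the side chain. In both reactions C7-N6 forms and O4-C8 forms, joining the two ends of the nitrile oxide to the two atoms of the imine double bond. No bond is drawn as breaking: N6-C8 drops to a single bond, and C7-N2, triple in the nitrile oxide, is drawn double in the product. The changed group stands on neither of the atoms that gain a bond: a methylene carbon lies between it and C8. Each product is a five-membered ring of C7, N2, O4, C8 and N6, with methyl groups on C7 and N6 and the side chain on C8.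

A gap is called only where it is larger than 1.0 kcal/mol; either member's barrier starts from the separated molecules; the energies at both levels rest on the geometries optimised at B3LYP-D3(BJ)/def2-SVP; electronic energy and the gas phase apply to every barrier here.

The barriers at M06-2X/def2-TZVP are 12.1 kcal/mol for the difluoromethyl member and 13.6 kcal/mol for the trifluoromethyl member, a gap of 1.5 kcal/mol with the difluoromethyl member as the lower.

The difluoromethyl member comes to a barrier of 9.7 kcal/mol at ωB97M-V/def2-TZVP, the trifluoromethyl member to one of 10.9 kcal/mol: the difluoromethyl member has the lower barrier, by 1.2 kcal/mol.

With the change of level the difluoromethyl member's barrier moves by -2.4 kcal/mol and the trifluoromethyl member's by -2.7 kcal/mol; the gap between the two, counted as the trifluoromethyl member's barrier less the difluoromethyl member's, changes from +1.5 kcal/mol to +1.2 kcal/mol, by 0.3 kcal/mol.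

Taking the counted pairs of the class together, 79 pairs of 66 reactions, the sizes of the moves have these medians: 2.6 kcal/mol for a barrier, 0.7 kcal/mol for a gap; for eight of ten gaps the move is 1.0 kcal/mol or less; among the 63 pairs with a called gap at M06-2X/def2-TZVP the order is the same at ωB97M-V/def2-TZVP for 55, the other way round for none and too close to call for 8; the count takes in this pair too.

As for a further pair of this class, the estimate of the gap at ωB97M-V/def2-TZVP is the gap at M06-2X/def2-TZVP, to within 1.0 kcal/mol in eight cases of ten; against a gap's 0.7 kcal/mol, a barrier's own median move is 2.6 kcal/mol: twice as much or more; how true either level is lies outside these numbers.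

For this pair the gap's move is 0.3 kcal/mol: within the 1.0 kcal/mol that covers eight cases of ten; the difluoromethyl member has the lower barrier at M06-2X/def2-TZVP and at ωB97M-V/def2-TZVP alike: the order holds.

How often such an estimate holds was counted on some computed cases of the class; for further cases it may hold less often.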